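In `C/[C:5](C1OCCO1)=[S+:1]\[O-:2].O=C[CH:8]=[CH2:7]>>C[C@:5]1(C2OCCO2)[S:1][O:2][C@H:8](C=O)[CH2:7]1` two bonds have to be made, C5-C7 and O2-C8, and no atom leaves either partner: C5-S1 drops to a single bond, and C7-C8 drops to a single bond.

Which atoms of the sulfur partner take part? In `C/[C:5](=[S+:1]\[O-:2])C1OCCO1` C5 is drawn double-bonded to S1. S1 bears a formal positive charge and carries O2, which bears a formal negative charge. C5 also holds a methyl group and a ring of five atoms with two oxygens in it, and neither of these substituents takes part in the bond changes.

Which atoms of the other partner take part? In `[CH2:7]=[CH:8]C=O` C7 is the methylene end of the carbon-carbon double bond, and C8 is the carbon that bears the formyl group. The formyl group comes through the step unchanged.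

Which way round do the partners join? The three-atom unit of C5, S1 and O2 adds through its two ends across C7 and C8. C7 goes to C5, and C8 goes to O2, so the formyl group ends up on a ring carbon next to oxygen.

What does the product look like? `C[C@@:5]1(C2OCCO2)[CH2:7][C@@H:8](C=O)[O:2][S:1]1` holds a saturated ring of five atoms, running S1, O2, C8, C7, C5 and back to S1. S1 stays joined to both O2 and C5, and the formal charges of the sulfur partner are gone. C5 and C8 are stereocentres as drawn.

What shape does the transition state take? There the reacting atoms form a ring of five atoms, and the arrangement is exo, with the formyl group s-cis to the C7-C8 double bond.

How high does this transition state stand?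

No structure was relaxed in a solvent: each number there rests on single points at the gas-phase geometries and is set against the gas phase; energies are electronic, at B3LYP-D3(BJ)/def2-SVP, the barrier counted from the complex of the two partners; 0.5 kcal/mol or less counts as about the same. The calculation gives a barrier of 16.9 kcal/mol in the gas phase for this step. Acetonitrile lowers the barrier by 0.3 kcal/mol in the conductor-like model and lowers it by 0.8 kcal/mol in SMD: the first counts as about the same as in the gas phase. Toluene lowers the barrier by 0.2 kcal/mol in the conductor-like model and lowers it by 0.4 kcal/mol in SMD: both count as about the same as in the gas phase. Between the two solvents in the conductor-like model the barrier differs by 0.1 kcal/mol, which counts as about the same.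

Charges are IAO charges. The labelled atoms are C5, S1 and O2 of the sulfur partner and the carbons C7 and C8 of the carbon-carbon double bond; at them C5-C7 and O2-C8 form, and C5-S1 and C7-C8 drop to single bonds. At the transition state the labelled atoms bear 0.39 e less charge, signs aside, than at the reactant end of the path. Take 100 steps computed alike whose labelled atoms bear over 0.10 e less charge, signs aside, at the transition state: acetonitrile in the conductor-like model lowers the barrier in 31 of them, leaves it about the same in 35 and raises it in 34; this step is among the 35 with about the same barrier; in SMD acetonitrile lowers this step's barrier. B3LYP-D3(BJ)/def2-SVP puts this step's gas-phase barrier too low: on the same geometries ωB97M-V/def2-TZVP gives 26.0 kcal/mol.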